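Which groups sit at the reacting atoms? The first molecule is `CC(C)O[C:8](=[O:6])[CH:9]=[C:10]=[O:7]`. Its carbon C8 is the carbonyl carbon of an ester group: it carries an isopropoxy group and a doubly bonded oxygen, O6. Next to C8 stands C9, which bears one hydrogen and a double bond to C10. C10 bears a double bond to O7, and C9, C10 and O7 make up the ketene unit. The second molecule is acetylene, `[CH:5]#[CH:2]`: C5 and C2 are joined by a triple bond, and each bears one hydrogen and no other group.

`CC(C)O[C:8](=[O:6])[CH:9]=[C:10]=[O:7].[CH:5]#[CH:2]>>CC(C)O[c:8]1[o:6][cH:5][cH:2][c:10](=[O:7])[cH:9]1`

As drawn, from left to right, this step is a [4+2] cycloaddition of an alpha-oxoketene with an alkyne to a 4H-pyran-4-one.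

Which atoms of the oxoketene meet the alkyne? O6, C8, C9 and C10 form an unbroken chain of four atoms, and its two ends are O6 and C10. O7 stands outside this chain, on C10.

Which bonds are new? Two bonds form: O6-C5 joins the ester oxygen to one alkyne carbon, and C10-C2 joins the ketene carbon to the other. No bond breaks as drawn.

What happens to the bonds already present? O6-C8 drops to a single bond. C8-C9 rises to a double bond. C9-C10 drops to a single bond. C5-C2 drops to a double bond.

What stays in place? The isopropoxy group stays on C8, and the hydrogens stay on C9, C5 and C2.

What is new in the product? `CC(C)Oc1cc(=O)cco1` holds a six-membered ring of one oxygen and five carbons, closed by the two new bonds, with a carbonyl oxygen on one ring carbon and the isopropoxy group on another.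

Both barriers count from the separated molecules, at B3LYP-D3(BJ)/def2-SVP, with geometries and harmonic frequencies of that level, as ideal gases at 298.15 K and 1 atm each; in this class two molecules meet at the saddle point. The Gibbs free energy of activation is the electronic barrier plus the changes in zero-point energy and thermal enthalpy, plus the entropy term, which is minus the temperature times the change in entropy. A correction of +11.1 kcal/mol leads from 17.4 kcal/mol in electronic energy to 28.5 kcal/mol in free energy. Two molecules become one unit at the saddle point, so free motion turns into vibration: the entropy term alone comes to +10.9 kcal/mol. 239 reactions of the class are counted: their median correction is +12.7 kcal/mol, and four of five run from +11.4 kcal/mol to +13.9 kcal/mol; here it lies under that range. A margin of 1.3 kcal/mol around the electronic barrier plus 12.7 kcal/mol took in at least four in five of these reactions: keep it for a further reaction. Here: 17.4 kcal/mol plus 12.7 kcal/mol makes 30.1 kcal/mol, against 28.5 kcal/mol computed: 1.6 kcal/mol apart, outside the margin. On the same geometries the more reliable ωB97M-V/def2-TZVP gives this step an electronic barrier of 25.5 kcal/mol.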